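`Fc1cccc(/[CH:1]=[CH:7]/[O:9][CH2:4][CH:3]=[CH2:8])c1`

The reactant carries a fluorophenyl ring on C1, with the fluorine meta to that attachment, and one hydrogen beside it. C1 is joined by a double bond to C7, and the aryl ring and O9 stand trans across that bond. O9 links C7 to the methylene carbon C4, C4 is joined to C3, and C3 ends the chain in a double bond to the methylene end C8. The whole step as drawn is `Fc1cccc(/[CH:1]=[CH:7]/[O:9][CH2:4][CH:3]=[CH2:8])c1>>Fc1cccc([C@H:1]([CH2:8][CH:3]=[CH2:4])[CH:7]=[O:9])c1`.

What joins what? The two ends of the chain, C1 and C8, have C7, O9, C4 and C3 between them. In the product C1 is bonded to C8 and O9 is bonded to C7 alone. So C1-C8 forms and O9-C4 breaks in the same step.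

What becomes of the bonds in between? C7-O9 rises to a double bond, and O9 ends up as the oxygen of an aldehyde group on C7. C4-C3 rises to a double bond, which leaves C4 as the new methylene end of an allyl group. C1-C7 drops to a single bond, and C3-C8 drops to a single bond.

What does the product carry on C1? It still bears the fluorophenyl ring and its hydrogen, and now also the aldehyde carbon C7 and the allyl chain through C8. Those are four different groups, so C1 is a stereocentre in the product as drawn.

What shape do the reacting atoms take on the way? At the transition state C1, C7, O9, C4, C3 and C8 form a ring of six atoms, and that ring is a chair.

Each number in a solvent rests on single points at the gas-phase geometries, in electronic energy at B3LYP-D3(BJ)/def2-SVP, and is set against the gas phase; the barrier is counted from the minimum at the reactant end of the path; up to 0.5 kcal/mol counts as about the same. The calculation gives this rearrangement a barrier of 25.4 kcal/mol in the gas phase.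

Acetonitrile lowers the barrier by 0.6 kcal/mol in the conductor-like model and lowers it by 0.2 kcal/mol in SMD: the second counts as about the same as in the gas phase. Toluene lowers the barrier by 0.3 kcal/mol in the conductor-like model and leaves it unchanged to the tenth of a kcal/mol in SMD: both count as about the same as in the gas phase. Acetonitrile and toluene leave the barrier about where the other does, 0.3 kcal/mol apart, both in the conductor-like model.

The charges are IAO charges. The labelled atoms are C1, C7, O9, C4, C3 and C8 of the chain as drawn, and at them C1-C8 forms, O9-C4 breaks, C7-O9 rises to a double bond, C4-C3 rises to a double bond, C1-C7 drops to a single bond and C3-C8 drops to a single bond. At the transition state the labelled atoms bear 0.18 e more charge, signs aside, than at the reactant end of the path. Of every 100 steps computed alike whose labelled atoms bear over 0.10 e more charge, signs aside, at the transition state, acetonitrile in the conductor-like model lowers the barrier in 71, leaves it about the same in 20 and raises it in 9: this step is one of the 71 with the lower barrier; in SMD acetonitrile leaves this step's barrier about the same.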